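`CC(C)/[CH:4]=[S+:9]/[O-:8].CC(=O)OCC[C:6]#[CH:7]>>CC(=O)OCC[C:6]1=[CH:7][C@H:4](C(C)C)[S:9][O:8]1`

`CC(C)/[CH:4]=[S+:9]/[O-:8].COC(=O)OC[C:6]#[CH:7]>>COC(=O)OC[C:6]1=[CH:7][C@H:4](C(C)C)[S:9][O:8]1`

Each of the two reactions drawn here, read from left to right, is a 1,3-dipolar cycloaddition of a sulfine (a thiocarbonyl oxide) to an alkyne.

The single change sits on the alkyne's side chain: the acetoxymethyl member has an acetoxymethyl group on the methylene bonded to C6, and the methoxycarbonyloxy member has a methoxycarbonyloxy group on that methylene. The acetoxymethyl group is attached through its own methylene carbon, the methoxycarbonyloxy group through an oxygen. The sulfine is the same molecule in both: C4 carries an isopropyl group and a hydrogen and is double-bonded to S9, and S9 carries O8, with the formal positive charge on sulfur and the negative one on oxygen. Each alkyne is terminal, with a hydrogen on C7 and the side chain on C6. For both members, C4-C7 forms and O8-C6 forms, and no bond breaks as drawn. C4-S9 drops to a single bond, and C6-C7 is drawn as a double bond in the product. The methylene lies between the changed group and C6, the atom that takes the new bond to O8; the group is bonded to neither C6 nor C7. Each product is a neutral five-membered ring running C4, S9, O8, C6, C7 and back to C4, with the isopropyl group on C4 and the side chain on C6.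

A gap is called only where it is larger than 1.0 kcal/mol; for either member a barrier is the height above the separated molecules; the kind of energy and the medium stay the same throughout: electronic energy, in the gas phase; the energies at both levels rest on the geometries optimised at B3LYP-D3(BJ)/def2-SVP.

For the acetoxymethyl member the barrier at M06-2X/def2-TZVP is 19.9 kcal/mol, for the methoxycarbonyloxy member it is 18.3 kcal/mol; the methoxycarbonyloxy member's is the lower by 1.6 kcal/mol.

At ωB97M-V/def2-TZVP one finds a barrier of 19.9 kcal/mol for the acetoxymethyl member and of 18.2 kcal/mol for the methoxycarbonyloxy member; between the two lies a gap of 1.7 kcal/mol, the methoxycarbonyloxy member being the lower.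

The acetoxymethyl member's barrier moves by 0.0 kcal/mol from M06-2X/def2-TZVP to ωB97M-V/def2-TZVP, the methoxycarbonyloxy member's by -0.1 kcal/mol: the gap (the methoxycarbonyloxy member's barrier less the acetoxymethyl member's) goes from -1.6 kcal/mol to -1.7 kcal/mol and so moves by 0.1 kcal/mol.

For the 566 pairs counted in this class, which 461 reactions make up, a gap moves by 0.2 kcal/mol in the median where a barrier moves by 0.6 kcal/mol (sizes alone), and by 0.5 kcal/mol or less in eight pairs of ten; the order that is called at M06-2X/def2-TZVP, in 259 pairs, stands at ωB97M-V/def2-TZVP in 251, is turned round in none and is too close to call in 8; this pair is one of those counted.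

If a further pair of this class is in question, take the gap at M06-2X/def2-TZVP as the estimate of the gap at ωB97M-V/def2-TZVP, usually to within 0.5 kcal/mol; a single barrier is another matter: its median move, 0.6 kcal/mol, is at least twice the gap's, 0.2 kcal/mol; what is counted is how the change of level carries through a pair, not the error of either level.

This pair's own move of the gap, 0.1 kcal/mol, lies within the 0.5 kcal/mol of eight in ten; the order of the two holds, with the methoxycarbonyloxy member the lower at M06-2X/def2-TZVP as at ωB97M-V/def2-TZVP.

How often such an estimate holds was counted on some computed cases of the class; for further cases it may hold less often.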